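At the reactant end of the path stands the tetrazole `Cn1nnc(-c2ccc([N+](=O)[O-])cc2)n1`, a five-membered ring built from four nitrogen atoms and one carbon atom. The labelled form `C[n:1]1[n:8][n:6][c:5](-c2ccc([N+](=O)[O-])cc2)[n:7]1` sets out the numbering. Going round the ring, N1 is bonded to N8, N8 to N6, N6 to C5, C5 to N7, and N7 back to N1. Two substituents stand on the ring: the methyl group on N1 and the nitrophenyl group on C5. N8, N6 and N7 carry no substituent. As drawn, from left to right, this step is a loss of dinitrogen from a 2,5-disubstituted tetrazole to a nitrile imine. The whole change reads `C[n:1]1[n:8][n:6][c:5](-c2ccc([N+](=O)[O-])cc2)[n:7]1>>C[N-:1][N+:7]#[C:5]c1ccc([N+](=O)[O-])cc1.[N:8]#[N:6]`. Two species stand at the other end: `C[N-][N+]#Cc1ccc([N+](=O)[O-])cc1` and `N#N`.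

Comparing the two sides of the arrow fixes what has to happen. C5-N6 breaks and N1-N8 breaks. Each is a bond of the ring, so the loss of either one opens the ring to a chain, and the loss of both cuts the ring into two fragments. One fragment holds N8 and N6 alone, drawn with a triple bond between them. The other holds the methyl group, N1, N7, C5 and the nitrophenyl group in an open chain, with a triple bond drawn between N7 and C5, a formal positive charge on N7 and a formal negative charge on N1. The methyl and nitrophenyl groups stay on the atoms that carry them in the ring, and the nitro group is the same on both sides of the arrow.

Two questions stay open. Do C5-N6 and N1-N8 change together, or one after the other? And where along the path does the transition state lie? Answering them calls for energies and for a measure of each bond along the way. The level is B3LYP-D3(BJ)/def2-SVP in the gas phase and the energies are given in electronic energy, unless something else is named; a barrier is counted from the minimum at the reactant end of the path. The bond orders are of Wiberg's kind, in the IAO basis.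

The two ring bonds N1-N8 and C5-N6 are the ones to watch along the stretch in which the bonds change. In the calculation, at 26% of the stretch of the path in which the bonds change the electronic energy at B3LYP-D3(BJ)/def2-SVP in the gas phase is 29.1 kcal/mol above the minimum at the reactant end of the path, with C5-N6 at 1.40 Å (bond order 1.14), N1-N8 at 1.86 Å (0.70). Which of the two bonds changes ahead of the other? Along the path N1-N8 changes before C5-N6. On the scale of the path, N1-N8 is half changed at 29% of the stretch of the path in which the bonds change, and C5-N6 is half changed at 52% of that stretch. In how many stages does this happen? Along the path the bonds change in one stage.

Attention now turns to the saddle point between the two ends. The transition state lies at 59% of the stretch of the path in which the bonds change, and judged by how far the bond changes have come, the transition state is late. How high does it stand? The climb to it comes out as a 44.0 kcal/mol barrier in electronic energy above the minimum at the reactant end of the path at B3LYP-D3(BJ)/def2-SVP in the gas phase, set beside a 52.6 kcal/mol barrier in electronic energy above the minimum at the reactant end of the path at ωB97M-V/def2-TZVP//B3LYP-D3(BJ)/def2-SVP in the gas phase.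

Beyond the transition state the same two bonds come into view once more. At 76% of the stretch of the path in which the bonds change the electronic energy at B3LYP-D3(BJ)/def2-SVP in the gas phase is 39.9 kcal/mol above the minimum at the reactant end of the path, with C5-N6 at 2.11 Å (bond order 0.21), N1-N8 at 2.35 Å (0.15). The point at 76% of that stretch is not the path's end: its energy stands 15.0 kcal/mol above the minimum at the product end of the path. The step has a 24.9 kcal/mol reaction energy in electronic energy between the minima at the two ends of the path at B3LYP-D3(BJ)/def2-SVP in the gas phase.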